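`N#Cc1ccc([C:3](/[CH:2]=[CH:1]\[CH:9]=[CH2:4])=[CH2:7])cc1>>N#Cc1ccc([C:3]2=[CH:2][CH:1]=[CH:9][CH2:4][CH2:7]2)cc1`

`OC[C:3](/[CH:2]=[CH:1]\[CH:9]=[CH2:4])=[CH2:7]>>OC[C:3]1=[CH:2][CH:1]=[CH:9][CH2:4][CH2:7]1`

Read from left to right, both reactions drawn here are of one class: each is a 6 pi electrocyclic ring closure.

The one change between the two structures is the group on C3: the 4-cyanophenyl member carries a benzene ring with a cyano group at its para position, and the hydroxymethyl member carries a methylene with a hydroxyl group on it. The rest of the two drawings is the same. Each molecule is an open-chain conjugated triene of six carbons, running C7, C3, C2, C1, C9, C4, with double bonds at C3-C7, C1-C2 and C4-C9, the middle one drawn cis. C7 and C4 are methylene ends. In both members these two ends join: C4-C7 forms, and no bond breaks outright. In the same step C3-C7 drops to a single bond, C1-C2 drops to a single bond and C4-C9 drops to a single bond, while C2-C3 rises to a double bond and C9-C1 rises to a double bond. C3 is not an end of the new bond, and it keeps its three neighbours. It is bonded directly to C7, so the changed group sits next to an atom that gains a bond. Each product is a six-membered carbon ring with two conjugated double bonds and two neighbouring methylene groups, and the changed group stays on a double-bonded ring carbon.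

The barriers are told in electronic energy, all of them at B3LYP-D3(BJ)/def2-SVP; for either member a barrier is the height above the reactant at its lowest located minimum; gaps of 1.0 kcal/mol or less are left uncalled; each structure is the one optimised in the gas phase, and the solvent model is laid on it by a single point.

In the gas phase the calculation gives 23.8 kcal/mol for the 4-cyanophenyl member and 26.0 kcal/mol for the hydroxymethyl member; the gap is 2.2 kcal/mol, and the lower barrier is the 4-cyanophenyl member's.

In a conductor-like polarizable continuum model of acetonitrile one finds a barrier of 23.5 kcal/mol for the 4-cyanophenyl member and of 25.8 kcal/mol for the hydroxymethyl member, a gap of 2.3 kcal/mol with the 4-cyanophenyl member as the lower.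

From the gas phase to the conductor-like model of acetonitrile the 4-cyanophenyl member's barrier moves by -0.3 kcal/mol and the hydroxymethyl member's by -0.2 kcal/mol; with its sign, as the hydroxymethyl member's barrier less the 4-cyanophenyl member's, the gap reads +2.2 kcal/mol and then +2.3 kcal/mol: a move of 0.1 kcal/mol.

With 108 pairs of 88 reactions of this class counted, the same change of medium moves a barrier by 0.2 kcal/mol in the median and a pair's gap by 0.2 kcal/mol, sizes without sign; eight of ten gaps move by 0.5 kcal/mol or less; of the 74 pairs whose gap is called in the gas phase, the order is kept in the conductor-like model of acetonitrile by 67, turned round by none and too close to call for 7; this pair is among those counted.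

Should a further pair of this class come up, the gap in the conductor-like model of acetonitrile is estimated as the gap in the gas phase, plus or minus 0.5 kcal/mol in eight cases of ten; against a gap's 0.2 kcal/mol, a barrier's own median move is 0.2 kcal/mol: no more; the 0.5 kcal/mol comes from the spread of the gaps' moves and holds nothing of the error of the continuum model.

This pair's own move of the gap, 0.1 kcal/mol, lies within the 0.5 kcal/mol of eight in ten; the 4-cyanophenyl member has the lower barrier in the gas phase and in the conductor-like model of acetonitrile alike: the order holds.

How often such an estimate holds was counted on some computed cases of the class; for further cases it may hold less often.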